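`COc1cccc([C@:9]2(C(F)(F)F)[CH2:6][C:1](=O)[O:5]2)c1`

Start with what sits on the ring carbon C9 in the reaction as drawn, `COc1cccc([C@:9]2(C(F)(F)F)[CH2:6][C:1](=O)[O:5]2)c1>>COc1cccc([C:9](C(F)(F)F)=[CH2:6])c1.O=[C:1]=[O:5]`: a trifluoromethyl group and an aryl ring that bears a methoxy group meta to C9.

As drawn, from left to right, this step is a loss of carbon dioxide from a beta-lactone ([2+2] cycloreversion to an alkene).

The reactant `COc1cccc([C@:9]2(C(F)(F)F)[CH2:6][C:1](=O)[O:5]2)c1` is a lactone whose ring has four atoms: C9, C6, C1 and O5. C9 holds four different partners: the trifluoromethyl group, the aryl ring, the methylene carbon C6 and the ring oxygen O5. It is a stereocentre as drawn, and it is the only one in the molecule. C6 is a plain methylene with two hydrogens, and it links C9 to the carbonyl carbon C1. C1 bears the carbonyl oxygen outside the ring and is joined to O5, which closes the ester linkage back to C9. The aryl ring and the trifluoromethyl group both stand on C9, and C6 and C1 carry neither of them.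

Two bonds of the ring break, C6-C1 and C9-O5, and they lie opposite each other in the ring. The other two ring bonds stay in place and change their order: C6-C9 rises to a double bond, and O5-C1 rises to a double bond. No bond to hydrogen is among those that change, and neither side of the reaction carries a formal charge.

The ring is gone in the products, and one molecule has become two. In `[CH2:6]=[C:9](c1cccc(OC)c1)C(F)(F)F`, C9 is now a doubly bonded carbon with the aryl ring and the trifluoromethyl group on it, and it is no longer a stereocentre. C6 is a terminal methylene. C1 and its two oxygens make up `O=C=O`.

Counted from the reactant at its lowest located minimum; in this class one molecule passes through the saddle point; all at B3LYP-D3(BJ)/def2-SVP, geometries and harmonic frequencies too, as an ideal gas at 298.15 K and 1 atm.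

The Gibbs free energy of activation is the electronic barrier plus the changes in zero-point energy and thermal enthalpy, plus the entropy term, which is minus the temperature times the change in entropy.

A correction of -2.5 kcal/mol leads from 37.4 kcal/mol in electronic energy to 34.9 kcal/mol in free energy.

One molecule keeps its translation and nearly all its rotation: the entropy term alone comes to -0.7 kcal/mol.

Over 170 counted reactions of the class: a median of -2.9 kcal/mol, -3.4 kcal/mol to -2.3 kcal/mol for four in five; here it lies inside that range.

A margin of 0.6 kcal/mol around the electronic barrier less 2.9 kcal/mol took in at least four in five of these reactions: keep it for a further reaction.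

Here: 37.4 kcal/mol less 2.9 kcal/mol leaves 34.5 kcal/mol, against 34.9 kcal/mol computed: 0.4 kcal/mol apart, inside the margin. This step's electronic barrier is better taken from ωB97M-V/def2-TZVP, which on the same geometries gives 45.9 kcal/mol.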